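The forecaster could see the structures and the list of bonds that change, and it could see no number of the calculation. The step as drawn is `S=C1N(Cc2c3c(cc(Cl)cc3[nH]c2[C@@]([O-:7])(OC)[NH+:5]2CCCC2)Cl)CC(=O)N1c1ccccc1.c1ccc[c:3]([nH:8]1)=[O:1]>>c12c(Cl)cc(Cl)cc2[nH]c(c1CN1C(=S)N(C(C1)=O)c1ccccc1)[C@](OC)([OH:7])[N:5]1CCCC1.c1ccc[n:8][c:3]1[OH:1]`.

The step is a proton relay via 2-pyridone which converts a zwitterionic tetrahedral adduct into the neutral form.

Which atoms take part? In the substrate, O7 and N5 stand on one carbon. O7 bears a negative formal charge and N5 a positive one, with H5 on N5. In the pyridone, H8 stands on N8 and O1 is double-bonded to C3. Two bonds form, O7-H8 and H5-O1. Two bonds break, N5-H5 and N8-H8.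

What barrier would a reader of these structures name? The forecaster reasoned that the charge-separated reactant should be very unstable. It thought that neutralising the charges should release a lot of energy. The cost of forming the hydroxypyridine tautomer should offset part of that release. The forecaster argued that a strongly downhill step should have an early, low barrier. It expected zero-point loss in the moving protons to trim the barrier further.

And where should the two protons stand at the saddle point? The forecaster expected the alkoxide to pull H8 first, since it judged that oxygen the strongest base present. It pictured a pyridonate-like ion pair whose oxygen then draws H5 from the ammonium. H8 should therefore sit almost fully on O7, at a distance close to a normal hydroxyl bond. H5 should be in flight, shared or somewhat nearer to N5.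

On what do the numbers rest?

OrbMol v2 (a neural network potential) supplied both geometries and energies.

As for the energies, values are gas-phase free energy (Grimme's treatment of low modes, 298 K, 1 atm), measured from the minimum on the reactant side, where nothing else is named; at the reactant end the molecules form one complex.

How high is the step? The calculation puts its overall balance at a -1.6 kcal/mol reaction energy between the minima at either end, the products lying together as one complex. At this level, and between these minima, the step is less downhill than the forecaster expected. The saddle point has a barrier that comes to 1.7 kcal/mol, and the blind forecast of 2.5 kcal/mol for the barrier turned out 0.8 kcal/mol too high. The path began from a single initial conformer.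

What happens to the two bonds that break? The reactant has N5-H5 at 1.05 Å at the path's start and N8-H8 measuring 1.05 Å at the reactant end. The saddle point shows N5-H5 measuring 1.13 Å at the saddle point and N8-H8 measuring 1.33 Å at the saddle.

How much bonding does each atom pair keep there? GFN2-xTB provided the bond orders, of Wiberg's kind. The two breaking bonds carry a bond order of 0.63 for N5-H5 at the saddle and a bond order of 0.38 for N8-H8. On the pyridone ring the calculation finds a bond order of 1.33 for O1-C3.

Where does H8 stand? The product shows O7-H8 measuring 0.99 Å at the path's end. The saddle point carries a bond order of 0.48 for O7-H8 at the saddle point. The same structure has O7-H8 at 1.17 Å in the transition structure, and the guess of 1.08 Å for O7-H8 turned out 0.09 Å too short.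

Where does H5 stand? The product shows an H5-O1 distance of 1.00 Å at the end of the path. The saddle point carries a bond order of 0.26 for H5-O1 at the saddle. The same structure has H5-O1 measuring 1.39 Å at the saddle point, and the guess of 1.33 Å for H5-O1 lay 0.06 Å too short. The potential approximates ωB97M-V/def2-TZVPD. To agree with DFT on steps of this kind, the energy of the saddle point was lowered by three tenths of a kcal/mol.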